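The drawing `CC(C)(C)[C@H]1C[C@H:8]2[N:2]=[N:4][C@@H:3]1[CH:5]=[N:9]2>>CC(C)(C)[C@H]1C[CH:8]=[N:9][CH:5]=[CH:3]1.[N:4]#[N:2]` places a tert-butyl group on the ring carbon bonded to C3, and a methylene group links that carbon to C8. The step drawn here, read from left to right, is a retro-Diels-Alder loss of dinitrogen from the bicyclic adduct of an azine and an alkene. The reactant `CC(C)(C)[C@H]1C[C@@H:8]2[N:9]=[CH:5][C@H:3]1[N:4]=[N:2]2` is a bicycle with three bridges of two atoms each. The bridgeheads are C3 and C8, and each bears one hydrogen. The tert-butyl-bearing carbon and its methylene neighbour form one bridge. Another consists of N4 and N2, joined by a double bond, with N4 bonded to C3 and N2 bonded to C8. The remaining bridge consists of C5 and N9, also joined by a double bond, with C5 bonded to C3 and N9 bonded to C8; C5 bears one hydrogen. Two molecules stand on the product side. The first, `CC(C)(C)[C@@H]1[CH:3]=[CH:5][N:9]=[CH:8]C1`, is a six-membered ring with one nitrogen atom. The second, `[N:4]#[N:2]`, is dinitrogen, made up of N2 and N4. Two bonds break, C3-N4 and N2-C8, and no bond forms between atoms that are unbonded in the reactant. C3-C5 rises to a double bond. C8-N9 rises to a double bond. N9-C5 drops to a single bond. The double bond N4-N2 of the reactant is the triple bond of the dinitrogen. Reaction energies are differences between the separate, relaxed molecules of the two sides; all energies are electronic energies in the gas phase; one set of geometries, optimised at B3LYP-D3(BJ)/def2-SVP, serves both levels. From B3LYP-D3(BJ)/def2-SVP to B3LYP-D3(BJ)/def2-TZVP this step's reaction energy goes from -30.8 kcal/mol to -36.5 kcal/mol; that is a shift of -5.7 kcal/mol. In this class, with 538 steps counted, the median shift is -5.9 kcal/mol and eight of ten fall between -6.4 kcal/mol and -5.3 kcal/mol; this step, one of those counted, lies inside that span. With a further step of this class in hand, the reaction energy at B3LYP-D3(BJ)/def2-TZVP is estimated as the one at B3LYP-D3(BJ)/def2-SVP less 5.9 kcal/mol, with a margin of 0.6 kcal/mol, as far as that span reaches from the median; that margin is on the change of level alone. Worked on this step, -30.8 kcal/mol less 5.9 kcal/mol makes -36.7 kcal/mol, where B3LYP-D3(BJ)/def2-TZVP gives -36.5 kcal/mol, a gap of 0.2 kcal/mol, inside the margin.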